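Two bonds have to break in `CC[n:1]1[n:4][c:5](-c2cccc(C(F)(F)F)c2)[o:3][c:8]1=O>>CC[N-:1][N+:4]#[C:5]c1cccc(C(F)(F)F)c1.O=[C:8]=[O:3]`: C5-O3 and N1-C8. The reactant carries a ring of five atoms. The ethyl group stands on N1, and the aryl ring with its trifluoromethyl group stands on C5. On the product side, N1 bears a negative formal charge and N4 a positive one, and C5 is joined to N4 by a triple bond. C8 and O3 leave as part of carbon dioxide, where they are joined by a double bond. As drawn, from left to right, this step is a loss of carbon dioxide from a 1,3,4-oxadiazol-2(3H)-one to a nitrile imine.

Before any single figure can be trusted, three things have to be known. From where is the barrier counted? Does it depend on the level of theory? And what does a solvent do to it? A number means little until its convention is plain. The level is ωB97M-V/def2-TZVP//B3LYP-D3(BJ)/def2-SVP in the gas phase and the energies are given in electronic energy, unless something else is named; a barrier is counted from the reactant at its lowest located minimum. On that footing, the step faces a barrier in electronic energy above the reactant at its lowest located minimum at ωB97M-V/def2-TZVP//B3LYP-D3(BJ)/def2-SVP in the gas phase that comes to 61.6 kcal/mol.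

Does the count depend on its starting point? The path has a minimum of its own at the reactant end, and the calculation has a barrier in electronic energy above the minimum at the reactant end of the path at ωB97M-V/def2-TZVP//B3LYP-D3(BJ)/def2-SVP in the gas phase that comes to 61.6 kcal/mol.

Now the level of theory, with the structures left untouched. With the saddle point and the minima on both sides kept as optimised at B3LYP-D3(BJ)/def2-SVP, the barrier in electronic energy above the reactant at its lowest located minimum in the gas phase comes to 55.4 kcal/mol at B3LYP-D3(BJ)/def2-SVP, 52.5 kcal/mol at B3LYP-D3(BJ)/def2-TZVP, 62.8 kcal/mol at ωB97X-D/def2-SVP, 60.5 kcal/mol at ωB97X-D/def2-TZVP and 61.6 kcal/mol at ωB97M-V/def2-TZVP. How far does each one move the barrier from the level that made the geometries? Take the three shifts in turn. To begin with, set against B3LYP-D3(BJ)/def2-SVP, B3LYP-D3(BJ)/def2-TZVP//B3LYP-D3(BJ)/def2-SVP lowers the barrier, counted from the reactant at its lowest located minimum, by 2.9 kcal/mol, both in electronic energy in the gas phase. Next, set against B3LYP-D3(BJ)/def2-SVP, ωB97X-D/def2-SVP//B3LYP-D3(BJ)/def2-SVP raises the barrier, counted from the reactant at its lowest located minimum, by 7.4 kcal/mol, both in electronic energy in the gas phase. Then, set against B3LYP-D3(BJ)/def2-SVP, ωB97X-D/def2-TZVP//B3LYP-D3(BJ)/def2-SVP raises the barrier, counted from the reactant at its lowest located minimum, by 5.1 kcal/mol, both in electronic energy in the gas phase.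

The medium remains to be tested, with two solvents and two continuum models for each. For the first solvent, going from the gas phase to a conductor-like polarizable continuum model of toluene at B3LYP-D3(BJ)/def2-SVP, in electronic energy, lowers the barrier, counted from the reactant at its lowest located minimum, by 1.8 kcal/mol, and going from the gas phase to the SMD (solvation model based on density) continuum model of toluene at B3LYP-D3(BJ)/def2-SVP, in electronic energy, lowers the barrier, counted from the reactant at its lowest located minimum, by 1.4 kcal/mol. For the second solvent, going from the gas phase to a conductor-like polarizable continuum model of acetonitrile at B3LYP-D3(BJ)/def2-SVP, in electronic energy, lowers the barrier, counted from the reactant at its lowest located minimum, by 3.6 kcal/mol, and going from the gas phase to the SMD (solvation model based on density) continuum model of acetonitrile at B3LYP-D3(BJ)/def2-SVP, in electronic energy, lowers the barrier, counted from the reactant at its lowest located minimum, by 3.0 kcal/mol.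

Where does the step lead? The path ends with a reaction energy in electronic energy between the minima at the two ends of the path at B3LYP-D3(BJ)/def2-SVP in the gas phase that comes to 42.7 kcal/mol. The step closes on a reaction energy in electronic energy between the minima at the two ends of the path at ωB97M-V/def2-TZVP//B3LYP-D3(BJ)/def2-SVP in the gas phase that comes to 49.0 kcal/mol.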